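At the reactant end of the path stands `c1ccc([N+:1]([BH3-:7])=[CH2:4])cc1`. N1 carries three groups: the phenyl ring, the methylene carbon C4 through a double bond, and the boron atom B7 through a single bond. B7 carries three hydrogens, one of which is named H7. The formal positive charge stands on N1 and the formal negative charge on B7. C4 bears two hydrogens and has no bond to H7. The reaction as drawn is `c1ccc([N+:1]([BH3-:7])=[CH2:4])cc1>>c1ccc([N:1]([BH2:7])[CH3:4])cc1`. The step drawn here, read from left to right, is a hydride shift from boron to carbon in the Lewis adduct of a borane and an imine. The step starts from the Lewis adduct of the borane and the imine, and the B-N bond stays; this calculation treats that adduct alone, in the gas phase.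

Reading the two sides against each other gives the changes. On the right the former H7 stands on C4, where it joins the two hydrogens already there to give a methyl group, and B7 keeps two hydrogens. So H7-C4 forms and B7-H7 breaks. C4-N1 drops to a single bond. The formal charges on N1 and B7 are gone on the right. B7-N1 is drawn single on both sides, and the phenyl ring is drawn alike on both sides. C4 and B7 are both bound to N1, so H7 moves from one neighbour of N1 to another.

Two quantities are needed to follow this: energies along the path and bond orders of the changing bonds. Unless something else is named, an energy here is an electronic energy at B3LYP-D3(BJ)/def2-SVP in the gas phase, and a barrier is counted from the minimum at the reactant end of the path. By bond order is meant the Wiberg bond order in the IAO basis. The path has a single stage. Where on the path does the transition state lie? The transition state lies at 17% of the stretch of the path in which the bonds change. How high does it stand? The climb comes out as a barrier in electronic energy above the minimum at the reactant end of the path at B3LYP-D3(BJ)/def2-SVP in the gas phase that comes to 26.8 kcal/mol. Beside it stands a barrier in electronic energy above the minimum at the reactant end of the path at ωB97M-V/def2-TZVP//B3LYP-D3(BJ)/def2-SVP in the gas phase that comes to 26.8 kcal/mol. How much of the change in bond order have H7-C4 and B7-H7 made at the transition state, on average? The two forming and breaking bonds have made 14% of their change in bond order at the transition state, on average: by that measure (under 40% early, over 60% late) it is early; where it lies on the way, in per cent of the stretch, is another measure.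

Attention stays on H7 and its two partners, C4 and B7. At 25% of the stretch of the path in which the bonds change the electronic energy at B3LYP-D3(BJ)/def2-SVP in the gas phase is 26.4 kcal/mol above the minimum at the reactant end of the path, with H7-C4 at 1.87 Å (bond order 0.15), B7-H7 at 1.28 Å (0.73). N1 stays bound to both C4 and B7. The same two bonds, H7-C4 and B7-H7, are the ones to read again. At 96% of that stretch the energy is -2.7 kcal/mol, with H7-C4 at 1.12 Å (bond order 0.89), B7-H7 at 1.98 Å (0.05). At 96% of that stretch the path is not yet at its end: the energy there lies 29.1 kcal/mol above the minimum at the product end of the path. The step has a reaction energy of -31.8 kcal/mol in electronic energy between the minima at the two ends of the path at B3LYP-D3(BJ)/def2-SVP in the gas phase.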